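Two bonds have to break in `CC(C)(C)[C@@H:1]1[CH:3]=[CH:4][CH2:5][C:2](=O)[O:7]1>>CC(C)(C)/[CH:1]=[CH:3]\[CH:4]=[CH2:5].O=[C:2]=[O:7]`: C5-C2 and C1-O7. Now read along the ring by its labels. C5-C4 rises to a double bond, C3-C1 rises to a double bond, and O7-C2 rises to a double bond, while C4-C3 drops to a single bond. The tert-butyl group stays on C1, and carbon dioxide leaves with C2 and O7. The step drawn here, read from left to right, is a retro-hetero-Diels-Alder loss of carbon dioxide from a 3,6-dihydro-2-pyranone to a diene.

So what do you want to know? How high is the saddle point of this step, and what exactly do you mean when you say "the barrier"? One saddle point can carry several correct numbers, so let us walk through them in order. For everything that comes, the level is ωB97M-V/def2-TZVP//B3LYP-D3(BJ)/def2-SVP in the gas phase and the energies are given in electronic energy, unless something else is named; a barrier is counted from the reactant at its lowest located minimum.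

The bare climb comes out as a barrier of 55.4 kcal/mol in electronic energy above the reactant at its lowest located minimum at ωB97M-V/def2-TZVP//B3LYP-D3(BJ)/def2-SVP in the gas phase. What happens when zero-point energy enters? The step then has a barrier of 53.0 kcal/mol in electronic energy with zero-point energy above the reactant at its lowest located minimum at ωB97M-V/def2-TZVP//B3LYP-D3(BJ)/def2-SVP in the gas phase. And for enthalpy? You now read a barrier of 53.2 kcal/mol in enthalpy above the reactant at its lowest located minimum at ωB97M-V/def2-TZVP//B3LYP-D3(BJ)/def2-SVP in the gas phase. Turn to free energy, and you find a barrier of 52.9 kcal/mol in free energy (harmonic, 1 atm) above the reactant at its lowest located minimum at ωB97M-V/def2-TZVP//B3LYP-D3(BJ)/def2-SVP in the gas phase. Change the treatment of the low modes, and the step has a barrier of 52.8 kcal/mol in free energy (low modes after Grimme, 1 atm) above the reactant at its lowest located minimum at ωB97M-V/def2-TZVP//B3LYP-D3(BJ)/def2-SVP in the gas phase.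

What about the standard state? The standard state of a free energy for dissolved species is the fixed reference concentration at which every species is counted. With that reference, you have a barrier of 52.8 kcal/mol in free energy (low modes after Grimme, 1 M) above the reactant at its lowest located minimum at ωB97M-V/def2-TZVP//B3LYP-D3(BJ)/def2-SVP in the gas phase. The harmonic treatment, on the same reference, gives a barrier of 52.9 kcal/mol in free energy (harmonic, 1 M) above the reactant at its lowest located minimum at ωB97M-V/def2-TZVP//B3LYP-D3(BJ)/def2-SVP in the gas phase.

From where do you count? The left side holds one molecule, so there are no two partners to separate. The end of the path is a starting point of its own, and from there the step has a barrier of 55.4 kcal/mol in electronic energy above the minimum at the reactant end of the path at ωB97M-V/def2-TZVP//B3LYP-D3(BJ)/def2-SVP in the gas phase.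

Where does the step lead? The path ends with a reaction energy in electronic energy between the minima at the two ends of the path at ωB97M-V/def2-TZVP//B3LYP-D3(BJ)/def2-SVP in the gas phase that comes to 8.7 kcal/mol. You also find a reaction energy in electronic energy between the minima at the two ends of the path at B3LYP-D3(BJ)/def2-SVP in the gas phase that comes to 7.7 kcal/mol.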